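`CC1(C)C[C@@:5]2(C)[N:7]=[N:6][C@@H:1]1[N:2]=[N:9]2>>CC1(C)C[C:5](C)=[N:7][N:6]=[CH:1]1.[N:2]#[N:9]`

`C[C@]1(CO)C[C@@:5]2(C)[N:7]=[N:6][C@@H:1]1[N:2]=[N:9]2>>C[C@]1(CO)C[C:5](C)=[N:7][N:6]=[CH:1]1.[N:2]#[N:9]`

One class holds both reactions shown: taken from left to right as drawn, either one is a retro-Diels-Alder loss of dinitrogen from the bridged adduct of an azine and an alkene or allene.

The methyl member and the hydroxymethyl member share one bicyclic skeleton on the left-hand side. Its two bridgeheads are C5, which carries a methyl group, and C1, which carries a hydrogen atom. Three bridges join them: N7 and N6, linked by a double bond; N9 and N2, also linked by a double bond; and a two-carbon bridge, whose methylene carbon is bonded to C5 and whose quaternary carbon is bonded to C1. The right-hand side of each reaction holds dinitrogen and a six-membered ring with two carbon-nitrogen double bonds. C5-N9 and N2-C1 are gone on that side. C5-N7 and C1-N6 stand there as double bonds, N9-N2 as a triple bond and N6-N7 as a single bond. The one changed group sits on the quaternary carbon: the methyl member has two methyl groups there, and the hydroxymethyl member has one methyl group and one hydroxymethyl group. On each side, that carbon is bonded to C1, and the methylene carbon separates it from C5. The hydroxymethyl group is therefore attached next to C1, on both sides of the reaction.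

The four reaction energies are electronic energies, computed at B3LYP-D3(BJ)/def2-SVP; two reaction energies within 1.0 kcal/mol of each other are too close to call; otherwise the more negative one is named as the lower; both reaction energies are defined alike: the difference between the separate, relaxed molecules of the two sides, with the left-hand side subtracted; the same structures, those optimised in the gas phase, are used in both media.

In the gas phase the reaction energy of the methyl member is -32.5 kcal/mol and that of the hydroxymethyl member -30.3 kcal/mol; the two differ by 2.2 kcal/mol, with the methyl member the lower.

The methyl member has a reaction energy of -32.7 kcal/mol in a conductor-like polarizable continuum model of toluene, the hydroxymethyl member one of -31.5 kcal/mol: the methyl member is lower in reaction energy by 1.2 kcal/mol.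

On paper, the hydroxymethyl member's reaction forwards and the methyl member's backwards add up to an exchange, whose energy is the hydroxymethyl member's reaction energy less the methyl member's.

Putting the conductor-like model of toluene in place of the gas phase shifts the methyl member's reaction energy by -0.2 kcal/mol and the hydroxymethyl member's by -1.2 kcal/mol: the difference goes from +2.2 kcal/mol to +1.2 kcal/mol, a change of 1.0 kcal/mol.

In this class, where 416 pairs of 385 reactions are counted, by size, reaction energies shift by 1.3 kcal/mol in the median and differences change by 0.2 kcal/mol; eight in ten differences change by no more than 0.4 kcal/mol; of 191 pairs with a lower member in the gas phase, that member is still the lower in the conductor-like model of toluene in 179, the other one in none, and the call is too close in 12; the pairs counted for the class include this pair.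

Given a further pair from this class, take the difference in the conductor-like model of toluene to be its value in the gas phase: within 0.4 kcal/mol of that value eight times out of ten; the ranking is kept in 179 of 191 ranked pairs; one reaction energy alone shifts by 1.3 kcal/mol in the median, at least double the 0.2 kcal/mol of a difference; the 0.4 kcal/mol reflects how the differences scatter, not how accurate the continuum model is.

For this pair the rule is off by 1.0 kcal/mol, a miss outside the 0.4 kcal/mol that covers eight pairs in ten; the ranking is the same both times: the methyl member lies lower in the gas phase and in the conductor-like model of toluene.

How often such an estimate holds was counted on some computed cases of the class; for further cases it may hold less often.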